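`C/[C:1](C1OCCO1)=[S+:4]\[O-:7].C[CH:9]=[CH2:8]`

Look at the two partners first. What sits on C1? A methyl group and a dioxolane ring. C1 is double-bonded to S4, and S4 bears a formal positive charge while O7 bears a negative one. On the alkene, C9 carries a methyl group and C8 is a bare methylene end. Here is the step as drawn: `C/[C:1](C1OCCO1)=[S+:4]\[O-:7].C[CH:9]=[CH2:8]>>C[C@:1]1(C2OCCO2)[S:4][O:7][CH2:8][C@H:9]1C`. The step drawn here, read from left to right, is a 1,3-dipolar cycloaddition of a sulfine (a thiocarbonyl oxide) to an alkene.

Which bonds must change? C1-C9 forms and O7-C8 forms, and a ring of five atoms closes. C1-S4 drops to a single bond, and C9-C8 drops to a single bond.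

What would you expect from these structures alone? The forecaster reasoned that a weak carbon-sulfur pi bond and the alkene pi bond would give way to two new sigma bonds, so the step should be strongly downhill. A weak sulfur-oxygen bond in the new ring should hold back some of that gain. The barrier was expected to come from bending both partners out of shape. The forecaster argued that the unactivated alkene would offer little polar acceleration, and that the two groups on C1 would add to the cost.

So how high is the climb? The level is ωB97M-V/def2-TZVP//B3LYP-D3(BJ)/def2-SVP in the gas phase and the energies are given in electronic energy, unless something else is named; a barrier is counted from the separated molecules. The calculation finds a 24.5 kcal/mol barrier in electronic energy above the separated molecules at ωB97M-V/def2-TZVP//B3LYP-D3(BJ)/def2-SVP in the gas phase. On the height of the climb, the blind forecast of 18.0 kcal/mol for the barrier in electronic energy above the separated molecules at ωB97M-V/def2-TZVP//B3LYP-D3(BJ)/def2-SVP in the gas phase came out 6.5 kcal/mol too low.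

From where do you count, though? Start at the minimum that opens the path and you arrive at a 29.0 kcal/mol barrier in electronic energy above the complex of the two partners at ωB97M-V/def2-TZVP//B3LYP-D3(BJ)/def2-SVP in the gas phase. And how far apart do the two starting points lie with the method that made the geometries? Counted from the complex of the two partners the barrier in electronic energy at B3LYP-D3(BJ)/def2-SVP in the gas phase is 7.0 kcal/mol higher than counted from the separated molecules. Keep basis-set superposition in mind: with a double-zeta basis, partners that sit close use each other's basis functions, so the complex and the saddle point both come out a few kcal/mol too low relative to the separated molecules.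

Now hold the structures fixed and change the method. Keeping the structures of the saddle point and of the minima on both sides as B3LYP-D3(BJ)/def2-SVP gave them, the barrier in electronic energy above the separated molecules in the gas phase is 13.4 kcal/mol at B3LYP-D3(BJ)/def2-SVP, 18.5 kcal/mol at M06-2X/6-311+G(d,p), 13.3 kcal/mol at PBE0-D3(BJ)/def2-SVP, 27.3 kcal/mol at ωB97X-D/def2-TZVP and 24.5 kcal/mol at ωB97M-V/def2-TZVP. How does each compare with the method behind the geometries? Set against B3LYP-D3(BJ)/def2-SVP, M06-2X/6-311+G(d,p)//B3LYP-D3(BJ)/def2-SVP raises the barrier, counted from the separated molecules, by 5.1 kcal/mol, both in electronic energy in the gas phase. Next, set against B3LYP-D3(BJ)/def2-SVP, PBE0-D3(BJ)/def2-SVP//B3LYP-D3(BJ)/def2-SVP moves the barrier, counted from the separated molecules, by 0.1 kcal/mol, which counts as about the same, both in electronic energy in the gas phase. And set against B3LYP-D3(BJ)/def2-SVP, ωB97X-D/def2-TZVP//B3LYP-D3(BJ)/def2-SVP raises the barrier, counted from the separated molecules, by 13.9 kcal/mol, both in electronic energy in the gas phase.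

What does a surrounding continuum do? Going from the gas phase to a conductor-like polarizable continuum model of acetonitrile at B3LYP-D3(BJ)/def2-SVP, in electronic energy, raises the barrier, counted from the separated molecules, by 1.8 kcal/mol, and going from the gas phase to the SMD (solvation model based on density) continuum model of acetonitrile at B3LYP-D3(BJ)/def2-SVP, in electronic energy, raises the barrier, counted from the separated molecules, by 1.8 kcal/mol. Changing the solvent once more, going from the gas phase to the SMD (solvation model based on density) continuum model of toluene at B3LYP-D3(BJ)/def2-SVP, in electronic energy, raises the barrier, counted from the separated molecules, by 1.5 kcal/mol.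

Where does the step lead? The path ends with a reaction energy in electronic energy between the minima at the two ends of the path at ωB97M-V/def2-TZVP//B3LYP-D3(BJ)/def2-SVP in the gas phase that comes to -29.9 kcal/mol. The same two minima give a reaction energy in electronic energy between the minima at the two ends of the path at B3LYP-D3(BJ)/def2-SVP in the gas phase that comes to -35.7 kcal/mol. The two sides, taken apart, have a reaction energy in electronic energy between the separate, relaxed molecules of the two sides at ωB97M-V/def2-TZVP//B3LYP-D3(BJ)/def2-SVP in the gas phase that comes to -35.1 kcal/mol. The blind forecast of -31.0 kcal/mol for the reaction energy in electronic energy between the separate, relaxed molecules of the two sides at ωB97M-V/def2-TZVP//B3LYP-D3(BJ)/def2-SVP in the gas phase came out 4.1 kcal/mol too high.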